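`C[N:3](N)[C@@H:8](C)[C@H:1](C)[NH2:5]`

A: The ring in which the bonds change has four atoms, C1, N3, C8 and N5, and the reaction as drawn is `C[N:3](N)[C@@H:8](C)[C@H:1](C)[NH2:5]>>C[N:3](N)[C@H:1](C)[C@@H:8](C)[NH2:5]`.
B: Walk me round the left side of the arrow.
A: C1 and C8 are bonded to each other, and each carries a methyl group and a hydrogen. C1 also holds the amino nitrogen N5. C8 also holds N3, which bears a methyl group and an amino group of its own.
B: Now the right side.
A: There N3 stands on C1 and N5 stands on C8, so the two nitrogens have traded carbons. C8-N5 forms, C1-N3 forms, C8-N3 breaks and C1-N5 breaks. Each carbon gives up one nitrogen and takes up the other. Two bonds form and two break.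
B: Give me the terms of the count before we follow the path.
A: What follows is electronic energy at B3LYP-D3(BJ)/def2-SVP in the gas phase wherever nothing else is named, with each barrier counted from the minimum at the reactant end of the path. By bond order is meant the Wiberg bond order in the IAO basis, by charge the IAO charge. Watch the ring bonds at C8 and at C1. 1% into the stretch of the path in which the bonds change, the electronic energy at B3LYP-D3(BJ)/def2-SVP in the gas phase stands at 47.2 kcal/mol above the minimum at the reactant end of the path; C8-N5 is 2.31 Å long (bond order 0.04), C1-N3 is 2.54 Å long (0.01), C8-N3 is 1.82 Å long (0.82), C1-N5 is 1.47 Å long (0.99).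
B: Where does the transition state lie?
A: The transition state lies at 50% of the stretch of the path in which the bonds change.
B: How far have the bond changes come there?
A: Judged by how far the bond changes have come at the transition state, 50% on average (under 40% early, over 60% late), the transition state is central; the per cent of the stretch says where it lies on the way, which is another measure.
B: And how high is it?
A: The calculation finds a 97.5 kcal/mol barrier in electronic energy above the minimum at the reactant end of the path at B3LYP-D3(BJ)/def2-SVP in the gas phase. Alongside it stands a 96.4 kcal/mol barrier in electronic energy above the minimum at the reactant end of the path at ωB97M-V/def2-TZVP//B3LYP-D3(BJ)/def2-SVP in the gas phase.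
B: Do the bonds change together or one after the other?
A: Along the path C8-N3 changes before C1-N3, and along the path C1-N5 lags behind C8-N5.
B: Where along the stretch does each bond reach its midpoint?
A: C8-N3 is half changed at 26% of the stretch of the path in which the bonds change, and C8-N5 is half changed at 37% of that stretch. C1-N5 is half changed at 63% of that stretch, and C1-N3 is half changed at 74% of that stretch.
B: Where do C1 and N3 stand towards the close of the stretch?
A: 98% into the stretch of the path in which the bonds change, the electronic energy at B3LYP-D3(BJ)/def2-SVP in the gas phase stands at 47.2 kcal/mol above the minimum at the reactant end of the path; C8-N5 is 1.47 Å long (bond order 0.99), C1-N3 is 1.83 Å long (0.82), C8-N3 is 2.54 Å long (0.01), C1-N5 is 2.31 Å long (0.05). The point at 98% of that stretch is not the path's end: its energy stands 47.2 kcal/mol above the minimum at the product end of the path. The calculation gives a 0.0 kcal/mol reaction energy in electronic energy between the minima at the two ends of the path at B3LYP-D3(BJ)/def2-SVP in the gas phase.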